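`F[C+]([CH:1]=[CH2:3])[CH:8]=[CH2:2]>>FC1=[CH:8][CH2:2][CH2:3][CH+:1]1`

`CC(C)(C)[C+]([CH:1]=[CH2:3])[CH:8]=[CH2:2]>>CC(C)(C)C1=[CH:8][CH2:2][CH2:3][CH+:1]1`

As drawn, from left to right, either reaction is a 4 pi electrocyclic ring closure of a pentadienyl cation.

The fluoro member and the tert-butyl member share one carbon skeleton: a central cationic carbon carrying two vinyl arms, one made up of C1 and C3, the other of C8 and C2, with C3 and C2 as the terminal methylene carbons. In both reactions these two termini join: C3-C2 forms, and no bond breaks. C3-C1 drops to a single bond, C8-C2 drops to a single bond, and the central carbon ends up doubly bonded to C8. The one group that differs stands on the central carbon: fluorine in the fluoro member, a tert-butyl group in the tert-butyl member. That carbon is bonded directly to C1 and C8 and lies two bonds from C3 and from C2. Each product is a five-membered carbocyclic cation. The group remains on its carbon, now a ring atom of the double bond, and the formal positive charge stands on C1, the neighbour of that carbon.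

One set of geometries, from the gas phase, serves both media; the zero of both barriers is the reactant at its lowest located minimum; the numbers compared are electronic energies at B3LYP-D3(BJ)/def2-SVP; two barriers that lie 1.0 kcal/mol or less apart count as too close to call. The fluoro member comes to a barrier of 18.7 kcal/mol in the gas phase, the tert-butyl member to one of 7.8 kcal/mol; the tert-butyl member's is the lower by 10.9 kcal/mol. The barriers in a conductor-like polarizable continuum model of toluene are 16.3 kcal/mol for the fluoro member and 6.6 kcal/mol for the tert-butyl member: the two lie 9.7 kcal/mol apart, and the tert-butyl member has the lower barrier. The change from the gas phase to the conductor-like model of toluene moves the fluoro member's barrier by -2.4 kcal/mol and the tert-butyl member's by -1.2 kcal/mol; with its sign, as the tert-butyl member's barrier less the fluoro member's, the gap reads -10.9 kcal/mol and then -9.7 kcal/mol: a move of 1.2 kcal/mol. Across 44 counted pairs of 31 reactions in this class, by size, the median move is 1.4 kcal/mol for a barrier and 0.7 kcal/mol for a gap, and eight gaps of ten move by 1.1 kcal/mol or less; among the 39 pairs with a called gap in the gas phase the order is the same in the conductor-like model of toluene for 37, the other way round for none and too close to call for 2; this pair is among those counted. When a further pair of the class is taken up, the gap in the conductor-like model of toluene is usually found within 1.1 kcal/mol of the gap in the gas phase; a barrier by itself moves by 1.4 kcal/mol in the median, at least twice as far as a gap (0.7 kcal/mol); these numbers leave aside how near the continuum model comes to the truth. Here the gap moves by 1.2 kcal/mol and so lies beyond the 1.1 kcal/mol that eight of ten keep; the pair's order holds: the tert-butyl member has the lower barrier in the gas phase and in the conductor-like model of toluene.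

How often such an estimate holds was counted on some computed cases of the class; for further cases it may hold less often.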